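`COC(=O)[CH:5]=[N+:2]=[N-:1].CC(C)[C:4]#[CH:7]>>COC(=O)[C@@H:5]1[N:2]=[N:1][CH:7]=[C:4]1C(C)C`

`CC[CH:5]=[N+:2]=[N-:1].CC(C)[C:4]#[CH:7]>>CC[C@H:5]1[N:2]=[N:1][CH:7]=[C:4]1C(C)C`

As drawn, from left to right, either reaction is a 1,3-dipolar cycloaddition of a diazo compound to an alkyne.

One change separates the two drawings: the methoxycarbonyl member has a methoxycarbonyl group on C5, and the ethyl member has an ethyl group in that same spot. Note for later: C5 is itself a reacting atom, so the changed group sits directly on an atom that gains a bond. The methoxycarbonyl member starts from methyl diazoacetate and the ethyl member from diazopropane. In both, the diazo unit is the chain C5, N2, N1, with one hydrogen on C5, a formal plus charge on N2 and a formal minus charge on N1. The partner is the same in both: a terminal alkyne, with an isopropyl group on C4 and a hydrogen on C7. Two bonds form, C5-C4 and N1-C7, and no bond breaks outright. C5-N2 drops to a single bond, and C4-C7 drops from a triple to a double bond. Each product is a ring of five atoms, running C5, N2, N1, C7, C4, with a nitrogen-nitrogen double bond between N2 and N1 and a carbon-carbon double bond between C7 and C4. In each product, C5 is a ring carbon with four single bonds, holding its hydrogen and the changed group.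

For either member a barrier is the height above the separated molecules; at 1.0 kcal/mol or less a gap counts as too close to call; both kinds of energy rest on the geometries computed at B3LYP-D3(BJ)/def2-SVP, and the harmonic frequencies are computed there too; all barriers here come from one level, B3LYP-D3(BJ)/def2-SVP, in the gas phase; a free energy here means 298.15 K and an ideal gas at 1 atm for every molecule; from two separated molecules a barrier in free energy also counts the free motion that is lost when the two move as one at the saddle point, which the electronic energy leaves out.

In electronic energy the barrier is 15.4 kcal/mol for the methoxycarbonyl member and 12.3 kcal/mol for the ethyl member: the ethyl member has the lower one, by 3.1 kcal/mol.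

In free energy, the methoxycarbonyl member has a barrier of 28.4 kcal/mol and the ethyl member one of 25.8 kcal/mol: the ethyl member has the lower one, by 2.6 kcal/mol.

The change from electronic energy to free energy moves the methoxycarbonyl member's barrier by +13.0 kcal/mol and the ethyl member's by +13.5 kcal/mol; taken as the ethyl member's barrier less the methoxycarbonyl member's, the gap is -3.1 kcal/mol in electronic energy and -2.6 kcal/mol in free energy, a move of 0.5 kcal/mol.

For the 327 pairs counted in this class, which 313 reactions make up, a barrier's move has a median size of 12.8 kcal/mol, a gap's move one of 0.6 kcal/mol, and eight of ten gaps move by no more than 1.1 kcal/mol; where the gap is called in electronic energy, in 226 pairs, the order holds in free energy in 196, turns in none and is too close to call in 30; the count holds this pair too.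

Where a further pair of the class comes in, what the gap is in electronic energy serves as the estimate in free energy, and 1.1 kcal/mol is what eight of ten keep within; the barriers themselves move at least twice as far: 12.8 kcal/mol in the median against 0.6 kcal/mol; these numbers leave aside how near the harmonic treatment comes to the truth.

Worked on this pair: a move of 0.5 kcal/mol, within the 1.1 kcal/mol that eight of ten keep; the order of the two holds, with the ethyl member the lower in electronic energy as in free energy.

How often such an estimate holds was counted on some computed cases of the class; for further cases it may hold less often.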